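What can be read off the drawing before any energy is asked for? One partner is `Clc1ccc([C:1]([CH:8]=[C:9]=[O:6])=[O:10])cc1`. In it C1 carries the chlorophenyl ring and the acyl oxygen O10, and it is joined to the methine carbon C8. C8 is joined to the ketene carbon C9, which bears O6. The other partner is `C[C:5]#[CH:7]`, where C5 bears the methyl group and C7 bears a hydrogen.

What has to be settled, then? Two new bonds must form on any path, and the alkyne can offer its two ends in two ways. The path named substituted carbon at ketene carbon joins C5 to C9: `Clc1ccc([C:1]([CH:8]=[C:9]=[O:6])=[O:10])cc1.C[C:5]#[CH:7]>>C[c:5]1[c:9](=[O:6])[cH:8][c:1](-c2ccc(Cl)cc2)[o:10][cH:7]1`. There O10-C7 and C9-C5 form. The path named substituted carbon at acyl oxygen joins C5 to O10: `Clc1ccc([C:1]([CH:8]=[C:9]=[O:6])=[O:10])cc1.C[C:5]#[CH:7]>>C[c:5]1[o:10][c:1](-c2ccc(Cl)cc2)[cH:8][c:9](=[O:6])[cH:7]1`. Here O10-C5 and C9-C7 form. The chain and the alkyne change alike in both drawn products: C1-C8 rises to a double bond, O10-C1 and C8-C9 each drop to a single bond, and C5-C7 drops from a triple to a double bond. The fork lies in the placing of the methyl-bearing carbon.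

Which placing should be preferred, judging from the structures alone? The forecaster pictured the chain from O10 to C9 as a heterodiene taking electrons from the alkyne. The forecaster reasoned that C9 would be its more electrophilic end. It reasoned that the alkyne carbon bonding to C9 would release electrons and that its partner would gather cationic character. The forecaster argued that this character should sit best on C5 because the methyl group would stabilise it. C7 should then bond to C9, and C5 should be captured by O10. The forecaster expected that the path with the methyl carbon at the oxygen would have the lower barrier. It also guessed a size for the gap.

Now the energies. The level is ωB97M-V/def2-TZVP//B3LYP-D3(BJ)/def2-SVP in the gas phase and the energies are given in electronic energy, unless something else is named; a barrier is counted from the separated molecules. The blind forecast that the substituted carbon at acyl oxygen path would have the lower barrier holds: the barrier in electronic energy above the separated molecules at ωB97M-V/def2-TZVP//B3LYP-D3(BJ)/def2-SVP in the gas phase on the substituted carbon at ketene carbon path, 24.5 kcal/mol, is higher than that on the substituted carbon at acyl oxygen path, 19.7 kcal/mol. On the size of the gap, the blind forecast of 4.0 kcal/mol for the gap by which the substituted carbon at acyl oxygen path would lie below the other, both barriers taken in electronic energy above the separated molecules at ωB97M-V/def2-TZVP//B3LYP-D3(BJ)/def2-SVP in the gas phase, came out 0.8 kcal/mol too small, which counts as a hit.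

Two barrier heights leave the structures unseen, so what do the saddle points look like? Bond orders are Wiberg bond orders in the IAO basis, at B3LYP-D3(BJ)/def2-SVP. The optimised saddle point of the one orientation has O10-C7 at 2.19 Å and C9-C5 at 2.09 Å at the transition state of the substituted carbon at ketene carbon path. How far have these two bonds come? O10-C7 stands at 17% of its change in bond order, and C9-C5 stands at 32% of its change in bond order.

The same two questions go to the other orientation. Its optimised structure has O10-C5 at 2.35 Å and C9-C7 at 1.97 Å at the transition state of the substituted carbon at acyl oxygen path. And the progress of this pair? O10-C5 stands at 11% of its change in bond order, and C9-C7 stands at 37% of its change in bond order. Within this pair the sequence can be stated: at the transition state of the substituted carbon at acyl oxygen path, O10-C5 is less advanced than C9-C7.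

Where do the two saddle points stand between the starting molecules and the products? The transition state is early in both paths.

What, then, separates the two paths at their saddle points? The barrier in electronic energy above the separated molecules at ωB97M-V/def2-TZVP//B3LYP-D3(BJ)/def2-SVP in the gas phase of the substituted carbon at acyl oxygen path lies 4.8 kcal/mol below that of the substituted carbon at ketene carbon path. Of the two orientations examined, the substituted carbon at acyl oxygen path is favoured over the substituted carbon at ketene carbon path, of the paths computed.

A careful reader will still ask about the two products. The reaction energy in electronic energy between the separate, relaxed molecules of the two sides at ωB97M-V/def2-TZVP//B3LYP-D3(BJ)/def2-SVP in the gas phase on the substituted carbon at ketene carbon path, -55.3 kcal/mol, is higher than that on the substituted carbon at acyl oxygen path, -57.3 kcal/mol.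

And what of the barriers at the level that supplied the geometries? The barrier in electronic energy above the separated molecules at B3LYP-D3(BJ)/def2-SVP in the gas phase on the substituted carbon at ketene carbon path, 16.3 kcal/mol, is higher than that on the substituted carbon at acyl oxygen path, 12.0 kcal/mol.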